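Notes on this sultine, read straight off the drawing. The ring in `C[C:7]1=[C:9](c2ccc(C#N)cc2)[CH2:1][O:5][S@:4](=O)[CH2:8]1` has six atoms: C7, C9, C1, O5, S4 and C8. C7 carries a methyl group, and C9 carries an aryl ring with a cyano group at its far end. C7 and C9 share the ring double bond. C1 is the methylene between C9 and O5, and C8 is the methylene between C7 and S4. S4 also carries a second oxygen, drawn double.

The step as drawn is `C[C:7]1=[C:9](c2ccc(C#N)cc2)[CH2:1][O:5][S@:4](=O)[CH2:8]1>>C[C:7]([C:9](c1ccc(C#N)cc1)=[CH2:1])=[CH2:8].O=[S:4]=[O:5]`. As drawn, from left to right, this step is a retro-hetero-Diels-Alder loss of sulfur dioxide from a sultine to a diene. Two bonds break: C8-S4 breaks and C1-O5 breaks. C7-C9 drops to a single bond. C8-C7 rises to a double bond, C9-C1 rises to a double bond, and O5-S4 rises to a double bond. What comes away is `O=S=O`, and the diene `C=C(C)C(=C)c1ccc(C#N)cc1` remains. The transition state here is endo, with the reacting atoms in a ring of six.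

One would expect both breaking bonds to be fragile in a single concerted motion. The forecaster reasoned that the sultine linkage was weak and polarized. It reasoned that conjugation of the diene with the aryl ring should lower the electronic cost of forming the diene. The forecaster expected a barrier typical of a concerted pericyclic fragmentation. For the overall energy, the forecaster thought that two single bonds would be traded for two carbon-carbon pi bonds plus a strong sulfur-oxygen double bond. It concluded that the step would be uphill in electronic energy.

Now for the energies. Unless something else is named, an energy here is an electronic energy at ωB97M-V/def2-TZVP on geometries from B3LYP-D3(BJ)/def2-SVP in the gas phase, and a barrier is counted from the reactant at its lowest located minimum. The reference climb comes out as a 22.7 kcal/mol barrier in electronic energy above the reactant at its lowest located minimum at ωB97M-V/def2-TZVP//B3LYP-D3(BJ)/def2-SVP in the gas phase. On that climb, the blind forecast of 27.0 kcal/mol for the barrier in electronic energy above the reactant at its lowest located minimum at ωB97M-V/def2-TZVP//B3LYP-D3(BJ)/def2-SVP in the gas phase lies 4.3 kcal/mol over the calculated value.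

Next, the kinds of energy. Zero-point energy is the vibrational energy a molecule keeps even in its lowest vibrational state. With that term included, the saddle point stands at a 21.1 kcal/mol barrier in electronic energy with zero-point energy above the reactant at its lowest located minimum at ωB97M-V/def2-TZVP//B3LYP-D3(BJ)/def2-SVP in the gas phase. Next comes a 21.1 kcal/mol barrier in enthalpy above the reactant at its lowest located minimum at ωB97M-V/def2-TZVP//B3LYP-D3(BJ)/def2-SVP in the gas phase. The harmonic treatment yields a 21.7 kcal/mol barrier in free energy (harmonic, 1 atm) above the reactant at its lowest located minimum at ωB97M-V/def2-TZVP//B3LYP-D3(BJ)/def2-SVP in the gas phase. Treating the low modes after Grimme brings a 21.3 kcal/mol barrier in free energy (low modes after Grimme, 1 atm) above the reactant at its lowest located minimum at ωB97M-V/def2-TZVP//B3LYP-D3(BJ)/def2-SVP in the gas phase. With the standard state changed, the harmonic treatment stands at a 21.7 kcal/mol barrier in free energy (harmonic, 1 M) above the reactant at its lowest located minimum at ωB97M-V/def2-TZVP//B3LYP-D3(BJ)/def2-SVP in the gas phase. The Grimme treatment there has a 21.3 kcal/mol barrier in free energy (low modes after Grimme, 1 M) above the reactant at its lowest located minimum at ωB97M-V/def2-TZVP//B3LYP-D3(BJ)/def2-SVP in the gas phase.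

From where is the climb counted? All of these start from the reactant at its lowest located minimum. The minimum at the reactant end of the path is a starting point of its own, and from there the calculation has a 20.6 kcal/mol barrier in electronic energy above the minimum at the reactant end of the path at ωB97M-V/def2-TZVP//B3LYP-D3(BJ)/def2-SVP in the gas phase.

Last, where the step leads. The path ends in a reaction energy of 5.9 kcal/mol in electronic energy between the minima at the two ends of the path at B3LYP-D3(BJ)/def2-SVP in the gas phase. Those two minima also show a reaction energy of 4.1 kcal/mol in electronic energy between the minima at the two ends of the path at ωB97M-V/def2-TZVP//B3LYP-D3(BJ)/def2-SVP in the gas phase. The separate molecules give a reaction energy of 9.7 kcal/mol in electronic energy between the separate, relaxed molecules of the two sides at ωB97M-V/def2-TZVP//B3LYP-D3(BJ)/def2-SVP in the gas phase. The blind forecast of 5.0 kcal/mol for the reaction energy in electronic energy between the separate, relaxed molecules of the two sides at ωB97M-V/def2-TZVP//B3LYP-D3(BJ)/def2-SVP in the gas phase lies 4.7 kcal/mol under the calculated value.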